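`C[C@H:3]1[CH:1]=[C:6](Cl)[CH2:9][O:8][C:4]1=O`

A methyl group stands on C3 and a chlorine atom on C6 in `C[C@H:3]1[CH:1]=[C:6](Cl)[CH2:9][O:8][C:4]1=O>>C/[CH:3]=[CH:1]\[C:6](Cl)=[CH2:9].O=[C:4]=[O:8]`, and C4, the neighbour of C3, carries the carbonyl oxygen. The step drawn here, read from left to right, is a retro-hetero-Diels-Alder loss of carbon dioxide from a 3,6-dihydro-2-pyranone to a diene. The reactant `C[C@H:3]1[CH:1]=[C:6](Cl)[CH2:9][O:8][C:4]1=O` has a six-membered ring of five carbons and one oxygen, running C3, C1, C6, C9, O8, C4 and back to C3. C3 is a stereocentre: it carries the methyl group and one hydrogen, and it is bonded to the carbonyl carbon C4 on one side and to the alkene carbon C1 on the other. C1 bears one hydrogen and is joined by the double bond of the ring to C6, which bears the chlorine atom. C9 is a methylene group that links C6 to the ring oxygen O8. C4 is the carbonyl carbon of the ester group, bonded to O8 within the ring and to its carbonyl oxygen outside it. Two single bonds of the ring break in this step: C3-C4 and C9-O8. C3-C1 rises to a double bond, and C6-C9 rises to a double bond. C1-C6 drops to a single bond. O8-C4 rises to a double bond. C4 and its two oxygens leave as carbon dioxide, `O=C=O`. The ring is gone from the other product, the open-chain diene `[CH2:9]=[C:6](Cl)/[CH:1]=[CH:3]\C`, whose new double bonds lie at C3-C1 and C6-C9, with a methylene end at C9. Gas phase, electronic energies, barriers from the reactant at its lowest located minimum; the geometries come from B3LYP-D3(BJ)/def2-SVP. The barrier of this step: 54.7 kcal/mol at M06-2X/def2-TZVP; 53.1 kcal/mol at ωB97M-V/def2-TZVP; the move, -1.6 kcal/mol. That move has a median of -1.4 kcal/mol in its class (476 steps computed alike) and runs from -1.8 kcal/mol to -0.9 kcal/mol in eight of ten: this step lies inside that span. The barrier at M06-2X/def2-TZVP with the class's median added came within 0.5 kcal/mol of the barrier at ωB97M-V/def2-TZVP in eight of ten or more of these steps: allow for as much on a next step of the class. Held against this step: the sum, 53.3 kcal/mol, lies 0.2 kcal/mol from the barrier at ωB97M-V/def2-TZVP, 53.1 kcal/mol: inside the allowance.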